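`CC1(C)CC(=O)[N-:2]/[N+:6]1=[CH:9]\C.[CH2:7]=[O:4]`

Two new bonds to make: C9-C7 and N2-O4, in `CC1(C)CC(=O)[N-:2]/[N+:6]1=[CH:9]\C.[CH2:7]=[O:4]>>CC1(C)CC(=O)[N:2]2[N:6]1[C@@H:9](C)[CH2:7][O:4]2`. C9-N6 drops to a single bond. C7-O4 drops to a single bond as well. Reading the left side: N2 carries the formal negative charge and sits in a five-membered ring next to a carbonyl carbon and next to N6. N6 carries the formal positive charge, is bonded to the ring carbon with two methyl groups, and is doubly bonded to C9. C9 bears one methyl group and one hydrogen. The small partner has just two heavy atoms, C7 and O4. Joining C9 to C7 and N2 to O4 closes a second five-membered ring, made of N2, N6, C9, C7 and O4, and the product has N2-N6 shared by both rings. As drawn, from left to right, this step is a 1,3-dipolar cycloaddition of an azomethine imine to a carbonyl group. This way round is one of two ways in which these two partners could add; calculation alone does not settle which way such partners take in an experiment.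

The saddle point and the minima on both sides were optimised at B3LYP-D3(BJ)/def2-SVP, and every other level here is a single point on those geometries. How high is the saddle point at each level? How far apart do the levels put it? Unless something else is named, barriers are counted from the separated molecules and given in electronic energy, in the gas phase, at B3LYP-D3(BJ)/def2-SVP. Start at the geometry's own level, with a barrier of 16.3 kcal/mol at B3LYP-D3(BJ)/def2-SVP in the gas phase, in electronic energy, above the separated molecules. A change of basis set alone brings a barrier of 21.3 kcal/mol at B3LYP-D3(BJ)/def2-TZVP//B3LYP-D3(BJ)/def2-SVP in the gas phase, in electronic energy, above the separated molecules. Changing the functional, back on the first basis set, brings a barrier of 13.9 kcal/mol at PBE0-D3(BJ)/def2-SVP//B3LYP-D3(BJ)/def2-SVP in the gas phase, in electronic energy, above the separated molecules. That second functional on the second basis set has a barrier of 17.5 kcal/mol at PBE0-D3(BJ)/def2-TZVP//B3LYP-D3(BJ)/def2-SVP in the gas phase, in electronic energy, above the separated molecules. The remaining level, with its own functional and its own basis set, has a barrier of 21.6 kcal/mol at M06-2X/6-311+G(d,p)//B3LYP-D3(BJ)/def2-SVP in the gas phase, in electronic energy, above the separated molecules.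

Now the other end of the path, the product side. The geometry's own level brings an 11.0 kcal/mol reaction energy at B3LYP-D3(BJ)/def2-SVP in the gas phase, in electronic energy, between the separate, relaxed molecules of the two sides. Next in the same order comes a 17.1 kcal/mol reaction energy at B3LYP-D3(BJ)/def2-TZVP//B3LYP-D3(BJ)/def2-SVP in the gas phase, in electronic energy, between the separate, relaxed molecules of the two sides. The second functional has a 4.3 kcal/mol reaction energy at PBE0-D3(BJ)/def2-SVP//B3LYP-D3(BJ)/def2-SVP in the gas phase, in electronic energy, between the separate, relaxed molecules of the two sides. On the second basis set it has an 8.4 kcal/mol reaction energy at PBE0-D3(BJ)/def2-TZVP//B3LYP-D3(BJ)/def2-SVP in the gas phase, in electronic energy, between the separate, relaxed molecules of the two sides. The remaining level has an 8.9 kcal/mol reaction energy at M06-2X/6-311+G(d,p)//B3LYP-D3(BJ)/def2-SVP in the gas phase, in electronic energy, between the separate, relaxed molecules of the two sides.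

Back to the barrier, now as shifts against the geometry's own level, in the same order. For the basis set alone, going from B3LYP-D3(BJ)/def2-SVP to B3LYP-D3(BJ)/def2-TZVP//B3LYP-D3(BJ)/def2-SVP, in electronic energy in the gas phase, raises the barrier, counted from the separated molecules, by 5.0 kcal/mol. For the functional alone, going from B3LYP-D3(BJ)/def2-SVP to PBE0-D3(BJ)/def2-SVP//B3LYP-D3(BJ)/def2-SVP, in electronic energy in the gas phase, lowers the barrier, counted from the separated molecules, by 2.4 kcal/mol. With functional and basis set both changed, going from B3LYP-D3(BJ)/def2-SVP to PBE0-D3(BJ)/def2-TZVP//B3LYP-D3(BJ)/def2-SVP, in electronic energy in the gas phase, raises the barrier, counted from the separated molecules, by 1.2 kcal/mol. For the remaining level, going from B3LYP-D3(BJ)/def2-SVP to M06-2X/6-311+G(d,p)//B3LYP-D3(BJ)/def2-SVP, in electronic energy in the gas phase, raises the barrier, counted from the separated molecules, by 5.3 kcal/mol.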